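The forecaster thought at once of a single hydrogen crossing one molecule when it saw `c1coc([C:3]([C:2]2=[C:7]([CH3:4])CCCC2)=[O:5])c1>>c1coc(/[C:3](=[C:2]2\CCCC[C:7]2=[CH2:4])[OH:5])c1`.

Read from the drawing, the left-hand structure holds a six-membered carbon ring and a furan ring. The carbonyl carbon C3 stands between that furan ring and the ring atom C2, and O5 is its carbonyl oxygen. C7, the neighbour of C2 in the ring, carries the methyl carbon C4, and H4 is one of the hydrogens of that methyl group. In the right-hand structure the former H4 is bonded to O5: H4-O5 forms and H4-C4 breaks. Along the chain, C4-C7 rises to a double bond and C2-C3 rises to a double bond, while C7-C2 drops to a single bond and C3-O5 drops to a single bond.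

The step drawn here, read from left to right, is a [1,5] sigmatropic shift of hydrogen from a methyl group, cis to the carbonyl group, to the oxygen of an enone or enal, giving a dienol.

The forecaster reasoned that H4 would have to cross between two atoms lying apart in the conjugated skeleton, and that this crossing would weigh on the barrier. The forecaster assumed that the furan ring and the alkyl groups on the ring would do little to ease it. The forecaster judged that turning a conjugated ketone into a dienol would cost energy, and it thought that the enol hydroxyl would gain only a limited return from the furan ring. The forecaster inferred that a step of that kind should have a late transition state. At that saddle point H4-C4 should be largely broken, and H4-O5 should stand close to its final length. The forecaster concluded with one value for the barrier and one distance for each of these two bonds.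

The calculation can now speak to each of these items in turn, beginning with the distances around H4. On the carbon side, the optimised reactant has H4-C4 at 1.09 Å at the reactant end of the path. The saddle point of the calculation has H4-C4 at 1.39 Å at the transition state, and the forecast of 1.42 Å for H4-C4 came out 0.03 Å too long, which counts as a hit. On the oxygen side, the optimised product has H4-O5 at 0.97 Å at the product end of the path. Its counterpart at the saddle point is H4-O5 at 1.22 Å at the transition state. The forecast of 1.27 Å for H4-O5 came out 0.05 Å too long, which counts as a hit.

The question of height comes next. For the energies from here on, unless the sentence names something else, read every energy as free energy (low modes after Grimme, 1 M) at ωB97M-V/def2-TZVP on geometries from B3LYP-D3(BJ)/def2-SVP in the gas phase and every barrier as measured from the minimum at the reactant end of the path. On the geometries optimised at B3LYP-D3(BJ)/def2-SVP, the saddle point's and those of the minima on both sides, the barrier in free energy (low modes after Grimme, 1 M) above the minimum at the reactant end of the path in the gas phase comes to 25.5 kcal/mol at B3LYP-D3(BJ)/def2-SVP, 29.6 kcal/mol at B3LYP-D3(BJ)/6-31G(d), 30.3 kcal/mol at ωB97X-D/6-311+G(d,p), 28.3 kcal/mol at ωB97X-D/def2-SVP and 29.9 kcal/mol at ωB97M-V/def2-TZVP. The blind forecast of 40.0 kcal/mol for the barrier in free energy (low modes after Grimme, 1 M) above the minimum at the reactant end of the path at ωB97M-V/def2-TZVP//B3LYP-D3(BJ)/def2-SVP in the gas phase came out 10.1 kcal/mol too high. The overall balance of the step is a 14.9 kcal/mol reaction energy between the minima at the two ends of the path, in free energy (low modes after Grimme, 1 M) at ωB97M-V/def2-TZVP//B3LYP-D3(BJ)/def2-SVP in the gas phase.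

What remains is the look of the saddle point, and here the bonds are read by their orders. Bond orders are Wiberg bond orders in the IAO basis and charges are IAO charges, at B3LYP-D3(BJ)/def2-SVP. Around the moving hydrogen stand H4-O5 with a bond order of 0.43 at the transition state and H4-C4 with a bond order of 0.42. For the bonds drawn double in the right-hand structure, the saddle point has C4-C7 with a bond order of 1.35 and C2-C3 with a bond order of 1.32. For those drawn double in the left-hand structure, the same geometry carries C7-C2 with a bond order of 1.37 and C3-O5 with a bond order of 1.34.

The charges can be set beside these orders. For the hydrogen, the calculation has 0.15 e on H4 at the reactant end of the path and 0.27 e on H4 at the transition state. At the carbon end the charges are -0.39 e on C4 at the reactant end of the path and -0.47 e on C4 at the transition state. At the oxygen end they are -0.43 e on O5 at the reactant end of the path and -0.45 e on O5 at the transition state. The path runs in one stage.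

How far each bond has come is the remaining question. H4-O5 stands at 53% of its change in bond order at the transition state, and H4-C4 stands at 58% of its change in bond order. H4-C4 and H4-O5 are about equally far along at the transition state. On average the two forming and breaking bonds stand at 55% of their change in bond order at the transition state. The blind forecast that the transition state would be late does not hold: the saddle point is central.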